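Question: what happens along the path when `[C-]#[N+]CCOC(F)(F)F` goes over to `N#CCCOC(F)(F)F`, which bonds change, how high is the barrier and where does the transition state lie?

Answer. The labelled reaction is `FC(F)(F)OC[CH2:9][N+:7]#[C-:5]>>FC(F)(F)OC[CH2:9][C:5]#[N:7]`. In the reactant, C9 is a methylene carbon. It is bonded to a second methylene carbon, which bears an oxygen, and that oxygen bears the trifluoromethyl group. On its other side C9 is bonded to N7, and N7 is joined by a triple bond to the terminal atom C5. As drawn, N7 carries a formal positive charge and C5 a formal negative charge. In the product the chain up to C9 is drawn as in the reactant, but C9 is bonded to C5 and N7 is the terminal atom, with the triple bond between C5 and N7 still drawn and neither atom charged. The drawing asks for two changes: C9-C5 forms and C9-N7 breaks.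

The step drawn here, read from left to right, is a rearrangement of an isocyanide to a nitrile.

The drawing alone leaves these questions open. How high is the barrier between the two ends? Where along the path does the transition state lie? Do the two bonds change together or one after the other? And what does the reaction energy come to?

For the numbers that answer them, barriers are counted from the minimum at the reactant end of the path; unless something else is named they are given in electronic energy, in the gas phase, at B3LYP-D3(BJ)/def2-SVP. The bond orders are of Wiberg's kind, in the IAO basis.

Along the path the eye stays on C9 and its two distances, to C5 and to N7, and in the calculation at 3% of the stretch of the path in which the bonds change the electronic energy at B3LYP-D3(BJ)/def2-SVP in the gas phase is 19.5 kcal/mol above the minimum at the reactant end of the path, with C9-C5 at 2.26 Å (bond order 0.06), C9-N7 at 1.48 Å (0.92).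

The next place to look is the saddle point. Where does it stand on the path? The transition state lies at 55% of the stretch of the path in which the bonds change. What do the distances from C9 to C5 and to N7 come to at that place, and what are the bond orders there? At 55% of the stretch of the path in which the bonds change the electronic energy at B3LYP-D3(BJ)/def2-SVP in the gas phase is 43.3 kcal/mol above the minimum at the reactant end of the path, with C9-C5 at 1.79 Å (bond order 0.54), C9-N7 at 1.83 Å (0.47).

Then the height: how high does the step climb to reach that structure? The step faces a barrier of 43.3 kcal/mol in electronic energy above the minimum at the reactant end of the path at B3LYP-D3(BJ)/def2-SVP in the gas phase. Next to it stands a barrier of 37.5 kcal/mol in electronic energy above the minimum at the reactant end of the path at ωB97M-V/def2-TZVP//B3LYP-D3(BJ)/def2-SVP in the gas phase.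

Now the progress of the bonds at that structure: how far have they come? Judged by how far the bond changes have come, the transition state is central.

Do the two bonds change together or one after the other? C9-C5 reaches half of its change at 55% of the stretch of the path in which the bonds change, and C9-N7 reaches half of its change at 51% of that stretch. Along the path the bonds change in one stage.

C9 is then looked at once more, past the saddle point, with the same two distances in view. At 97% of the stretch of the path in which the bonds change the electronic energy at B3LYP-D3(BJ)/def2-SVP in the gas phase is 20.0 kcal/mol above the minimum at the reactant end of the path, with C9-C5 at 1.53 Å (bond order 0.96), C9-N7 at 2.22 Å (0.07). The point at 97% of that stretch is not the path's end: its energy stands 40.5 kcal/mol above the minimum at the product end of the path. The step carries a reaction energy in electronic energy between the minima at the two ends of the path at B3LYP-D3(BJ)/def2-SVP in the gas phase that comes to -20.5 kcal/mol.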